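The dimethylcarbamoyl group of `CN(C)C(=O)[CH:6]=[N+:1]=[N-:3]` sits directly on the diazo carbon C6, and in `[N-:3]=[N+:1]=[CH:6]c1ccccc1` a phenyl group sits in that same place. C6 is bonded to N1, and N1 to the terminal nitrogen N3. The partner in both members is `[CH:5]#[C:9]C(OC)OC`, whose terminal carbon C5 carries a hydrogen and whose inner carbon C9 carries the acetal carbon. The reaction as drawn for the dimethylcarbamoyl member is `CN(C)C(=O)[CH:6]=[N+:1]=[N-:3].COC(OC)[C:9]#[CH:5]>>COC(OC)[C:9]1=[CH:5][C@H:6](C(=O)N(C)C)[N:1]=[N:3]1`. Two bonds form, C6-C5 and N3-C9, C6-N1 drops to a single bond, C5-C9 drops from a triple to a double bond, and the product has a ring of five atoms. The group that varies therefore stands on an atom that gains a bond.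

From the structures one would expect the carbonyl of the dimethylcarbamoyl group to spread the negative charge of the diazo carbon. That spreading should lower the occupied orbital of the diazo compound, and the forecaster reasoned that this orbital would govern the reaction with this alkyne. The forecaster argued that the phenyl group would raise that orbital and would withdraw much less density from C6. The phenyl diazo compound should also give up less stabilization on forming the new bond at C6. The forecaster concluded that the phenyl member would have the lower barrier, and it guessed a figure for the gap.

Unless something else is named, barriers are counted from the separated molecules and given in electronic energy, in the gas phase, at ωB97M-V/def2-TZVP//B3LYP-D3(BJ)/def2-SVP. The blind forecast that the phenyl member would have the lower barrier holds: the barrier in electronic energy above the separated molecules at ωB97M-V/def2-TZVP//B3LYP-D3(BJ)/def2-SVP in the gas phase for the phenyl member, 14.3 kcal/mol, is lower than that for the dimethylcarbamoyl member, 18.4 kcal/mol. On the size of the gap, the blind forecast of 4.0 kcal/mol for the gap by which the phenyl member would lie below the other, both barriers taken in electronic energy above the separated molecules at ωB97M-V/def2-TZVP//B3LYP-D3(BJ)/def2-SVP in the gas phase, came out 0.1 kcal/mol too small, which counts as a hit. In the calculation, the barrier in electronic energy above the separated molecules at ωB97M-V/def2-TZVP//B3LYP-D3(BJ)/def2-SVP in the gas phase of the dimethylcarbamoyl member lies 4.1 kcal/mol above that of the phenyl member.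

In what comes next, by bond order is meant the Wiberg bond order in the IAO basis, by charge the IAO charge, at B3LYP-D3(BJ)/def2-SVP. The transition state of each member has the reacting atoms in a ring of five atoms, and in the dimethylcarbamoyl member the carbonyl group on C6 is s-trans. For the computed saddle points, the transition state is early in both members. The question starts at C6-C5, the new bond on the atom that carries the varied group, and moves to N3-C9 at the other end of the diazo unit. Across these forming bonds and their atoms, the two members are about the same in the C6-C5 distance, the N3-C9 distance, the charge on N3, the charge on C5 and the charge on C9, all at the transition state. At C6 itself, the calculation finds that the charge on C6 at the transition state of the dimethylcarbamoyl member, -0.17 e, is more negative than that at the transition state of the phenyl member, -0.12 e. For the whole step, the reaction energy in electronic energy between the separate, relaxed molecules of the two sides at ωB97M-V/def2-TZVP//B3LYP-D3(BJ)/def2-SVP in the gas phase for the phenyl member, -54.6 kcal/mol, is lower than that for the dimethylcarbamoyl member, -51.7 kcal/mol. For comparison, the barrier in electronic energy above the separated molecules at B3LYP-D3(BJ)/def2-SVP in the gas phase for the phenyl member, 11.0 kcal/mol, is lower than that for the dimethylcarbamoyl member, 12.7 kcal/mol.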